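`C[CH:9](O)[NH:7][CH:4](O)[CH2:6]C`

Look at the groups around the reacting atoms, and begin with the nitrogen N7, which carries one hydrogen and stands between two carbons, each of them bearing a hydroxyl group. Here is the step as drawn: `C[CH:9](O)[NH:7][CH:4](O)[CH2:6]C>>C/[C:9](O)=[NH+:7]\[CH-:4]O.C[CH3:6]`. The steps of its class are taken from two public data sets and computed anew: those in which the same pattern of bonds between the same elements forms, breaks and changes in order.

Now take the molecule on the left, `C[CH2:6][CH:4](O)[NH:7][CH:9](C)O`, one carbon at a time. What sits on C9? A methyl group, a hydroxyl group, the hydrogen H9 and the nitrogen N7. What sits on C4? A hydroxyl group, a hydrogen of its own, N7 and the methylene carbon C6, and C6 in turn carries a methyl group. You can see that the two carbons on the nitrogen differ in their chains: C9 has a methyl group, while C4 has an ethyl group, joined through C6. Five named atoms take part in the step: C9, N7, C4, C6 and H9.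

Which bonds change? Compare the two sides of the reaction and you find one bond forming and two breaking. C9-H9 breaks. C4-C6 breaks, and this takes the ethyl group off C4. C6-H9 forms, and where does that leave C6? It is now part of ethane, `CC`. C9-N7 rises to a double bond. What is new in the other product, `C/[C:9](O)=[NH+:7]\[CH-:4]O`? C9 keeps its methyl and hydroxyl groups and has lost H9, N7 bears a formal positive charge, and C4, with its hydroxyl group and its hydrogen, bears a formal negative charge. One neutral molecule has become two fragments, and each of them is neutral overall.

On geometries from B3LYP-D3(BJ)/def2-SVP throughout: electronic energies in the gas phase, with barriers from the minimum at the reactant end of the path. Between M06-2X/def2-TZVP and ωB97M-V/def2-TZVP this step's barrier moves by -0.2 kcal/mol: from 88.0 kcal/mol to 87.8 kcal/mol. In its class, 79 steps computed alike, the same change comes to +0.4 kcal/mol in the median and to between -0.1 kcal/mol and +0.8 kcal/mol in eight of ten: this step lies under the lower end of that span. The class's median move, +0.4 kcal/mol, is small: what counts on a next step of this class computed alike is the allowance: the barrier at M06-2X/def2-TZVP with the median added came within 0.5 kcal/mol of the barrier at ωB97M-V/def2-TZVP in eight of ten or more of these steps. This step's own sum, 88.4 kcal/mol, misses its barrier at ωB97M-V/def2-TZVP by 0.6 kcal/mol: more than the allowance; without the median added the miss is 0.2 kcal/mol; this step is one of the 79 steps counted.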